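`COC/[CH:6]=[S+:5]/[O-:3].C[C:1]#[C:9]c1ccoc1`

Five atoms make up the ring in which the bonds change: C6, S5, O3, C1 and C9. Three of them come from one molecule and two from the other.

The three-atom part belongs to `COC/[CH:6]=[S+:5]/[O-:3]`. Its C6 carries one hydrogen and a methoxymethyl group, and it is doubly bonded to S5. S5 holds a formal plus charge and is bonded to O3, which holds a formal minus charge. As drawn, the methoxymethyl group stands trans to O3 across the carbon-sulfur double bond.

The two-atom part belongs to `C[C:1]#[C:9]c1ccoc1`, where a triple bond joins C1 and C9. C1 carries a methyl group. C9 carries a furan ring, attached through a ring carbon that is one atom removed from the furan oxygen.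

The two ends of the three-atom unit meet the two ends of the triple bond. C6-C9 forms as a new carbon-carbon bond, and O3-C1 forms as a new carbon-oxygen bond. C6-S5 drops to a single bond, and the triple bond C9-C1 becomes a double bond.

The product is `COC[C@H:6]1[S:5][O:3][C:1](C)=[C:9]1c1ccoc1`, a neutral five-membered ring with no formal charges. Sulfur and oxygen stand side by side in this ring, and the other three ring atoms are carbons. The methyl group stays on C1, which now bears O3 and is one end of the ring double bond. The furan stays on C9, the other end of that double bond. C6 now has four single bonds, to S5, C9, its hydrogen and the methoxymethyl group, and it is a stereocentre, drawn as one configuration. The furan ring and the methoxy group come through unchanged.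

As drawn, this reaction is a 1,3-dipolar cycloaddition of a sulfine (a thiocarbonyl oxide) to an alkyne; a card of that class is counted over 39 such reactions that we have computed ourselves, each with a path that joins its two ends; all of them pair a thiocarbonyl S-oxide with an internal alkyne, and vary in the group trans to the oxygen on the thiocarbonyl S-oxide's hydrogen-bearing carbon and in the group on the triple bond across from the methyl group. At ωB97M-V/def2-TZVP//B3LYP-D3(BJ)/def2-SVP in the gas phase, all energies are electronic; a barrier counts from the separated molecules. On the card the middle eight tenths of the barriers run from 17.9 kcal/mol to 24.1 kcal/mol, around a median of 21.2 kcal/mol. The card's test on itself: each member is left out in turn and given the median of the others; the mean absolute error is 2.0 kcal/mol, and 49% of the estimates lie within two kcal/mol. Made without this reaction, the estimate is 21.3 kcal/mol. Its calculated barrier is 21.2 kcal/mol. Among the card's barriers this one lies inside the span that holds eight of ten. At 0.1 kcal/mol too high, the estimate's miss is smaller than the card's mean error of 2.0 kcal/mol. At the saddle point, for C6-C9 the card's middle eight tenths run from 2.16 Å to 2.31 Å, the card's estimate is 2.28 Å, the calculated length 2.28 Å; for O3-C1 the card's middle eight tenths run from 2.09 Å to 2.28 Å, the card's estimate is 2.20 Å, the calculated length 2.09 Å. The saddle point is early, judged by how far the bond changes have come.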